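`C[C:5](C)=[N+:2](c1cccc(Cl)c1)[BH3-:8]`

I start with the atoms around the reaction. C5 carries two methyl groups and is double-bonded to N2. N2 carries a formal positive charge, a phenyl ring with a chlorine in the meta position, and B8. B8 carries a formal negative charge and three hydrogens, and H8 is one of them. Now I write the step down: `C[C:5](C)=[N+:2](c1cccc(Cl)c1)[BH3-:8]>>C[CH:5](C)[N:2](c1cccc(Cl)c1)[BH2:8]`. I read it atom by atom. H8 leaves B8 and lands on C5. So B8-H8 breaks and H8-C5 forms. C5-N2 drops to a single bond. The product as drawn has no formal charges. The step drawn here, read from left to right, is a hydride shift from boron to carbon in the Lewis adduct of a borane and an imine. The step starts from the Lewis adduct of the borane and the imine, and the B-N bond stays; this calculation treats that adduct alone, in the gas phase.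

Next I fix the geometries. The saddle point and the minima on both sides were optimised at B3LYP-D3(BJ)/def2-SVP. Every other level is a single point on those geometries. Three questions stay open for me. What does B3LYP-D3(BJ)/6-31G(d) do to the barrier? What does ωB97M-V/def2-TZVP do to it? How high is the barrier at each level? I settle the convention for energies now. Barriers are counted from the reactant at its lowest located minimum; unless something else is named they are given in electronic energy, in the gas phase, at B3LYP-D3(BJ)/def2-SVP.

I take the shifts one at a time. For the single point with the other basis set, set against B3LYP-D3(BJ)/def2-SVP, B3LYP-D3(BJ)/6-31G(d)//B3LYP-D3(BJ)/def2-SVP moves the barrier, counted from the reactant at its lowest located minimum, by 0.0 kcal/mol, which counts as about the same, both in electronic energy in the gas phase. For the single point with another functional and another basis set, set against B3LYP-D3(BJ)/def2-SVP, ωB97M-V/def2-TZVP//B3LYP-D3(BJ)/def2-SVP moves the barrier, counted from the reactant at its lowest located minimum, by 0.0 kcal/mol, which counts as about the same, both in electronic energy in the gas phase.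

Now I want the height of the saddle point itself, level by level. On the geometries optimised at B3LYP-D3(BJ)/def2-SVP, the saddle point's and those of the minima on both sides, the barrier in electronic energy above the reactant at its lowest located minimum in the gas phase comes to 25.2 kcal/mol at B3LYP-D3(BJ)/def2-SVP, 25.2 kcal/mol at B3LYP-D3(BJ)/6-31G(d) and 25.2 kcal/mol at ωB97M-V/def2-TZVP.

One question remains for me: what separates the two sides of the step at each level? The calculation gives a reaction energy of -24.3 kcal/mol in electronic energy between the separate, relaxed molecules of the two sides at B3LYP-D3(BJ)/def2-SVP in the gas phase. With the other basis set I have a reaction energy of -24.0 kcal/mol in electronic energy between the separate, relaxed molecules of the two sides at B3LYP-D3(BJ)/6-31G(d)//B3LYP-D3(BJ)/def2-SVP in the gas phase. The last single point brings a reaction energy of -24.6 kcal/mol in electronic energy between the separate, relaxed molecules of the two sides at ωB97M-V/def2-TZVP//B3LYP-D3(BJ)/def2-SVP in the gas phase.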